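Look first at what sits where in the drawing: `c1ccc([C:2]2=[CH:8]CC[CH:9]=[CH:1]2)cc1.N#C[C:5]#[CH:7]>>N#C[C:5]1=[CH:7][C@@H:8]2CC[C@H:9]1[CH:1]=[C:2]2c1ccccc1`. The phenyl group sits on C2 of the six-membered ring of `[CH:9]1=[CH:1][C:2](c2ccccc2)=[CH:8]CC1`. C2 is double-bonded to C8, and C8 is one of the two ring carbons that take a new bond. The other is C9, which is double-bonded to C1, and C1 is joined to C2. In `[CH:7]#[C:5]C#N` the cyano group sits on C5, while C7 carries a hydrogen. Two bonds form, C9-C5 and C8-C7. C1-C2 rises to a double bond, C9-C1 and C2-C8 drop to single bonds, and C5-C7 drops from a triple to a double bond.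

The step drawn here, read from left to right, is a Diels-Alder reaction with an alkyne as the dienophile.

The forecaster reasoned that the cyano group on C5 would lower the empty orbital of the alkyne. It reasoned that the phenyl group on C2 would raise the filled orbital of the diene, and that this pairing should help the step along. It expected the step to release energy, since two pi bonds should give way to two new sigma bonds. It thought that the bridged double bond left in the product should take back part of that gain.

Now for the height of the climb. Unless something else is named, an energy here is an electronic energy at ωB97M-V/def2-TZVP on geometries from B3LYP-D3(BJ)/def2-SVP in the gas phase and a barrier is counted from the separated molecules. On that footing the calculation gives a barrier of 18.3 kcal/mol above the separated molecules, in electronic energy at ωB97M-V/def2-TZVP//B3LYP-D3(BJ)/def2-SVP in the gas phase. The blind forecast of 21.0 kcal/mol for the barrier in electronic energy above the separated molecules at ωB97M-V/def2-TZVP//B3LYP-D3(BJ)/def2-SVP in the gas phase came out 2.7 kcal/mol too high.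

That is one saddle point, and it can be quoted in several ways. With zero-point energy counted in, it carries a barrier of 19.4 kcal/mol above the separated molecules, in electronic energy with zero-point energy at ωB97M-V/def2-TZVP//B3LYP-D3(BJ)/def2-SVP in the gas phase. Enthalpy comes next, with a barrier of 18.8 kcal/mol above the separated molecules, in enthalpy at ωB97M-V/def2-TZVP//B3LYP-D3(BJ)/def2-SVP in the gas phase. Free energy is the figure a synthetic chemist tends to reach for, and here it stands as a barrier of 30.3 kcal/mol above the separated molecules, in free energy (harmonic, 1 atm) at ωB97M-V/def2-TZVP//B3LYP-D3(BJ)/def2-SVP in the gas phase. At B3LYP-D3(BJ)/def2-SVP in the gas phase, free energy (harmonic, 1 atm) in place of electronic energy raises the barrier, counted from the separated molecules, by 12.0 kcal/mol.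

The treatment of low modes after Grimme places each vibration's entropy between that of a harmonic oscillator and that of a free rotor, closer to the rotor the softer the vibration, while zero-point energy and enthalpy stay harmonic. That treatment gives a barrier of 31.0 kcal/mol above the separated molecules, in free energy (low modes after Grimme, 1 atm) at ωB97M-V/def2-TZVP//B3LYP-D3(BJ)/def2-SVP in the gas phase. The standard state is one more choice, and changing it yields a barrier of 28.4 kcal/mol above the separated molecules, in free energy (harmonic, 1 M) at ωB97M-V/def2-TZVP//B3LYP-D3(BJ)/def2-SVP in the gas phase. Making both changes yields a barrier of 29.1 kcal/mol above the separated molecules, in free energy (low modes after Grimme, 1 M) at ωB97M-V/def2-TZVP//B3LYP-D3(BJ)/def2-SVP in the gas phase.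

Now keep the geometries as they are and change the level of theory. The barrier in electronic energy above the separated molecules in the gas phase, always with the saddle point and the minima on both sides as optimised at B3LYP-D3(BJ)/def2-SVP, comes to 10.6 kcal/mol at B3LYP-D3(BJ)/def2-SVP, 9.3 kcal/mol at B3LYP-D3(BJ)/6-31G(d), 10.8 kcal/mol at PBE0-D3(BJ)/def2-TZVP, 17.6 kcal/mol at ωB97X-D/6-311+G(d,p) and 18.3 kcal/mol at ωB97M-V/def2-TZVP. Three shifts go with that list. Taking them in turn, with B3LYP-D3(BJ)/def2-SVP as the reference, B3LYP-D3(BJ)/6-31G(d)//B3LYP-D3(BJ)/def2-SVP gives a barrier, counted from the separated molecules, that is 1.3 kcal/mol lower, in electronic energy in the gas phase. Next, with B3LYP-D3(BJ)/def2-SVP as the reference, PBE0-D3(BJ)/def2-TZVP//B3LYP-D3(BJ)/def2-SVP moves the barrier, counted from the separated molecules, by no more than 0.2 kcal/mol, in electronic energy in the gas phase: the two values count as about the same. Finally, with B3LYP-D3(BJ)/def2-SVP as the reference, ωB97X-D/6-311+G(d,p)//B3LYP-D3(BJ)/def2-SVP gives a barrier, counted from the separated molecules, that is 7.0 kcal/mol higher, in electronic energy in the gas phase.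

The step ends in the bicyclic product `N#CC1=C[C@@H]2CC[C@H]1C=C2c1ccccc1`. The path closes with a reaction energy that comes to -52.7 kcal/mol between the minima at the two ends of the path, in electronic energy at ωB97M-V/def2-TZVP//B3LYP-D3(BJ)/def2-SVP in the gas phase. The geometry's own level has a reaction energy that comes to -50.2 kcal/mol between the minima at the two ends of the path, in electronic energy at B3LYP-D3(BJ)/def2-SVP in the gas phase. The two sides as free molecules show a reaction energy that comes to -57.4 kcal/mol between the separate, relaxed molecules of the two sides, in electronic energy at ωB97M-V/def2-TZVP//B3LYP-D3(BJ)/def2-SVP in the gas phase. The blind forecast of -42.0 kcal/mol for the reaction energy in electronic energy between the separate, relaxed molecules of the two sides at ωB97M-V/def2-TZVP//B3LYP-D3(BJ)/def2-SVP in the gas phase came out 15.4 kcal/mol too high.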